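`COC[C:4](=[O:1])/[CH:8]=[C:6](/C)[O:3][SiH:9](C)C`

O1-Si9 has to form and O3-Si9 has to break in the labelled reaction `COC[C:4](=[O:1])/[CH:8]=[C:6](/C)[O:3][SiH:9](C)C>>COC/[C:4]([O:1][SiH:9](C)C)=[CH:8]/[C:6](C)=[O:3]`. As drawn, from left to right, this step is a 1,5-shift of a silyl group between the two oxygens of a silyl enol ether of a 1,3-dicarbonyl compound. The reactant `COC[C:4](=[O:1])/[CH:8]=[C:6](/C)[O:3][SiH:9](C)C` is built on an open chain of three carbons, C4, C8 and C6, with one oxygen on each end of the chain. C4 is a ketone carbon: O1 is its carbonyl oxygen and bears nothing else. C4 also carries a methoxymethyl group, a methylene carbon joined to a methoxy oxygen, and that group stands outside the list of changing bonds. C8 bears one hydrogen and is joined to C6 by a double bond. C6 carries a methyl group and O3, and O3 is singly bonded to Si9. Besides O3, the silicon Si9 bears one hydrogen and two methyl groups. The two ends of the chain therefore differ in their carbon substituent, methoxymethyl at C4 and methyl at C6. Counted along the chain, C4, C8 and C6 lie between O1 and O3. In this step O1-Si9 forms and O3-Si9 breaks. In the same step C4-C8 rises to a double bond and O1-C4 drops to a single bond, while C8-C6 drops to a single bond and C6-O3 rises to a double bond. What is new in the product `COC/[C:4](=[CH:8]/[C:6](C)=[O:3])[O:1][SiH:9](C)C` is a silyl enol ether end at C4, where O1 now bears Si9, and a ketone at C6, where O3 is now the carbonyl oxygen. On geometries from B3LYP-D3(BJ)/def2-SVP throughout: electronic energies in the gas phase, with barriers from the reactant at its lowest located minimum. This step's barrier is 7.2 kcal/mol at B3LYP-D3(BJ)/def2-SVP and 7.9 kcal/mol at B3LYP-D3(BJ)/def2-TZVP: it moves by +0.7 kcal/mol. For that change the class's median is +0.7 kcal/mol over 96 steps computed alike; eight of ten lie between +0.2 kcal/mol and +1.4 kcal/mol; this step lies inside that span. Add the class's median to a barrier at B3LYP-D3(BJ)/def2-SVP: in eight of ten or more of these steps the sum lay within 0.7 kcal/mol of the barrier at B3LYP-D3(BJ)/def2-TZVP; on a next step of the class allow for as much. For this step too the sum came within the allowance: 7.9 kcal/mol, 0.0 kcal/mol from its barrier at B3LYP-D3(BJ)/def2-TZVP; without the median added the miss is 0.7 kcal/mol; this step is itself among the 96 steps counted.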